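Look at the groups beside the reacting atoms in this reaction: `C[C:9]1=[CH:5][CH:7]=[C:12](C(F)(F)F)[CH2:1][CH2:8]1.[CH2:6]=[CH2:10]>>C[c:9]1[cH:5][cH:7][c:12](C(F)(F)F)[cH:1][cH:8]1.[CH3:6][CH3:10]`. The step drawn here, read from left to right, is a transfer of two hydrogens from a dihydroarene to an alkene, drawn as one step. The dihydroarene `C[C:9]1=[CH:5][CH:7]=[C:12](C(F)(F)F)[CH2:1][CH2:8]1` is a six-membered carbon ring with the double bonds C9-C5 and C7-C12, joined through C5-C7. The alkene `[CH2:6]=[CH2:10]` is ethene, C6 and C10, and neither carbon bears a substituent. Which ring atoms give up hydrogen? C1 and C8, two neighbouring methylene carbons. C1 stands next to C12, which bears the trifluoromethyl group, and C8 stands next to C9, which bears the methyl group. Where do the hydrogens end up? H1-C1 breaks and H1-C6 forms; C8-H8 breaks and H8-C10 forms. C6-C10 drops to a single bond. And what is new in the products? The benzene ring of `C[c:9]1[cH:5][cH:7][c:12](C(F)(F)F)[cH:1][cH:8]1`, in which C1-C8, C1-C12, C8-C9 and C5-C7 gain double-bond character and C1 and C8 each bear one hydrogen, and the ethane `[CH3:6][CH3:10]`, with one new hydrogen on each of C6 and C10. In the steps of this class two molecules meet at the saddle point; either barrier is a height above the separated molecules; energies, harmonic frequencies and geometries are from B3LYP-D3(BJ)/def2-SVP, gas phase. At absolute zero the vibrations still hold energy, the zero-point energy; its change up to the saddle point corrects the electronic barrier. For this step the calculation gives 22.7 kcal/mol in electronic energy and 20.1 kcal/mol with zero-point energy: its correction is -2.6 kcal/mol. The corrections of 50 counted steps of the class have a median of -3.1 kcal/mol; four fifths lie from -3.6 kcal/mol to -2.4 kcal/mol; the step told here lies inside that range. On a further step of the class take 3.1 kcal/mol off the electronic barrier and keep a margin of 0.7 kcal/mol: that held in at least four of five counted steps. Here: 22.7 kcal/mol less 3.1 kcal/mol leaves 19.6 kcal/mol, against 20.1 kcal/mol computed: 0.5 kcal/mol apart, inside the margin. This step's electronic barrier is better taken from ωB97M-V/def2-TZVP, which on the same geometries gives 33.8 kcal/mol.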